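Notes to self on this step. Reactant end of the path, every bond still as drawn in the two partners, with the product on the right: `CC(C)(C)[C:7]#[N+:8][N-:5]C.C[Se][CH:1]=[CH2:2]>>C[Se][C@@H:1]1[C:7](C(C)(C)C)=[N:8][N:5](C)[CH2:2]1`. As drawn, from left to right, this step is a 1,3-dipolar cycloaddition of a nitrile imine to an alkene.

Reading the structures. One partner, `C[N-:5][N+:8]#[C:7]C(C)(C)C`, is a short chain: a tert-butyl group on C7, C7 triple-bonded to N8, then N8 joined to N5, and N5 carrying a methyl group. Formal charges sit on that chain, plus on N8 and minus on N5. The other partner, `[CH2:2]=[CH:1][Se]C`, holds the double bond C1-C2. C1 carries a selenium atom that bears a methyl group, and C2 is a bare methylene end.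

Two bonds form: C7-C1 and N5-C2. So C7 ends up joined to the selenium-bearing carbon and N5 to the methylene end. The product holds a five-membered ring. Going round it, the atoms are C7, N8, N5, C2 and C1. C1-C2 drops to a single bond. C7-N8 is drawn triple in the open chain and double in the ring. N8 gains no new partner: it stands between C7 and N5 on both sides of the arrow. The tert-butyl group stays on C7, the selenium group on C1 and the methyl group on N5, and the product is drawn with no formal charges.

Conventions for these notes: the level is B3LYP-D3(BJ)/def2-SVP in the gas phase, the energies are given in electronic energy and a barrier is counted from the complex of the two partners, unless something else is named. Also, bond orders are Wiberg bond orders in the IAO basis.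

Now C7-C1 and N5-C2, the two bonds to watch. Once 2% of the stretch of the path in which the bonds change lies behind, the electronic energy at B3LYP-D3(BJ)/def2-SVP in the gas phase has come to 5.1 kcal/mol above the complex of the two partners; C7-C1 measures 2.75 Å (bond order 0.05), N5-C2 measures 2.70 Å (0.06).

How high is the climb? The calculation finds a 10.1 kcal/mol barrier in electronic energy above the complex of the two partners at B3LYP-D3(BJ)/def2-SVP in the gas phase. Right beside it stands an 11.4 kcal/mol barrier in electronic energy above the complex of the two partners at ωB97M-V/def2-TZVP//B3LYP-D3(BJ)/def2-SVP in the gas phase.

Where does the transition state lie on the path? The transition state is reached at 38% of the stretch of the path in which the bonds change.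

How far have the two forming bonds come at that point? The two forming bonds have made 26% of their change in bond order at the transition state, on average: by that measure (under 40% early, over 60% late) it is early; where it lies on the way, in per cent of the stretch, is another measure.

Do C7-C1 and N5-C2 change together or one after the other? Along the path C7-C1 and N5-C2 change together. At the transition state, N5-C2 and C7-C1 are about equally far along. Along the path the bonds change in one stage.

Back to the lengths of C7-C1 and N5-C2. Once 49% of the stretch of the path in which the bonds change lies behind, the electronic energy at B3LYP-D3(BJ)/def2-SVP in the gas phase has come to 8.2 kcal/mol above the complex of the two partners; C7-C1 measures 2.22 Å (bond order 0.42), N5-C2 measures 2.19 Å (0.41).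

The point at 49% of that stretch is not the path's end: its energy stands 67.2 kcal/mol above the minimum at the product end of the path. For the step as drawn, the calculation arrives at a -59.0 kcal/mol reaction energy in electronic energy between the minima at the two ends of the path at B3LYP-D3(BJ)/def2-SVP in the gas phase.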